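`Cc1cc(C(N)=O)cc[c:1]1-[n:4]1c(CCC(=O)O)c[cH:9][c:10]1-[c:2]1[c:7]([NH:3]C=O)cc(Cl)c[cH:8]1`

You asked what turning about C10-C2 costs here. Begin at the far end of the drawing, at the benzene ring with a primary amide opposite C1. C1 sits beside the ring carbon bearing a methyl group, and it is bonded to N4 of a five-membered pyrrole ring. On one side of N4, the pyrrole carbon carries a propanoic acid chain. On the other side lies C10, bonded to C9 and to C2. C2 belongs to a second benzene ring, with a formamido group on C7 and chlorine opposite C2. The bond C10-C2 is the moving part. What happens here is the passage of two joined aromatic rings through one plane. Of the four atoms beside the axis, C9 bears a hydrogen, N4 bears an aryl ring, C8 bears a hydrogen and C7 bears a nitrogen substituent. Going through the plane brings N4 past C8 and C9 past C7. Behind the coordinates and energies stands OrbMol v2, a neural network potential.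

The forecaster pictured a strongly twisted start, reasoning that C10 was flanked by N4 and its bulky aryl ring, held nearly perpendicular to the pyrrole by its own methyl group and the neighbouring acid chain. The forecaster then judged that the passage avoided the worst contact, for the formamido group did not have to face the aryl ring on N4. H8, the forecaster thought, instead pressed into the face and attached carbon of that ring, while the formamido nitrogen crowded H9. The forecaster reckoned that the splayed outer bonds of the five-membered ring eased both contacts, and that bending ring bonds and a turning formamido group relieved further strain, leaving the passage moderate rather than severe. The forecaster counted some conjugation regained between the rings as a small offset. The forecaster also allowed for a small gain at the start from H3 leaning toward the electron-rich aryl face or pyrrole ring, a contact lost on flattening. Weighing these, the forecaster committed to a moderate barrier and a strongly twisted start.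

The potential was trained to match ωB97M-V/def2-TZVPD. The angle between the two ring planes moves from about 55° through 1° in the transition structure to about 65°. The forecast of 60° for the twist at the start was about 5° too wide. At the saddle point the torsion N4-C10-C2-C7 comes to -178°. At the transition state, where N4 meets C8, C1···H8 is down to 2.20 Å, and at the saddle point, where C9 meets C7, H9···H3 is down to 1.91 Å. C10-C2 is 1.48 Å at all three points, and at the start the angle N4-C10-C2 is 122°, at the transition state 124°, at the end 123°. Values are gas-phase electronic energy, measured from the starting form. Carrying the rings across takes an 11.5 kcal/mol barrier. The path started from one starting conformer. For the barrier the guess was 8.0 kcal/mol, 3.5 kcal/mol too low. The same saddle point leaves 10.4 kcal/mol for the reverse step. Counted from the start, the final form is 1.1 kcal/mol higher. Only this passage was computed, not the one that brings N4 past C7.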